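How far along its path does the saddle point of this step lie, and where does that place the step among the steps of its class?

In the drawing `COC(=O)[c:6]1c(=O)o[cH:1][cH:8][cH:7]1.NC(=O)[CH:2]=[CH2:5]>>COC(=O)[C@@:6]12C(=O)O[C@@H:1]([CH:8]=[CH:7]1)[CH2:5][C@H:2]2C(N)=O`, C6 carries a methyl ester group and no hydrogen, and it stands next to the ring carbonyl carbon. C1 carries one hydrogen and stands next to the ring oxygen. On the alkene, C2 carries a primary amide group and one hydrogen, and C5 is a methylene end with two hydrogens. As drawn, from left to right, this step is a Diels-Alder reaction of a 2-pyrone with an alkene.

The pyrone `COC(=O)[c:6]1[cH:7][cH:8][cH:1]oc1=O` is a ring of five carbons and one oxygen. The ring carbonyl group links C6 to the ring oxygen, and the ring oxygen links on to C1. The other way round the ring, C7 and C8 connect C6 to C1, and each of them carries one hydrogen. The stretch from C6 to C1 is drawn with double bonds at C6-C7 and C8-C1 and a single bond at C7-C8. The alkene `[CH2:5]=[CH:2]C(N)=O` has its double bond at C2-C5.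

Two bonds form in this step. C6-C2 forms, and it joins the ring carbon with the ester group to the alkene carbon with the amide group. C1-C5 forms, and it joins the ring carbon next to the ring oxygen to the methylene end. In the same step, C2-C5 drops to a single bond, C6-C7 drops to a single bond, C8-C1 drops to a single bond, and C7-C8 rises to a double bond. As drawn, no bond breaks, and the ring carbonyl carbon and the ring oxygen stay bonded to each other.

In the product `COC(=O)[C@@:6]12[CH:7]=[CH:8][C@@H:1]([CH2:5][C@H:2]1C(N)=O)OC2=O`, C6 has four carbon neighbours: the ester carbon, the ring carbonyl carbon, C7 and C2. C1 has the ring oxygen, C8, C5 and its hydrogen as neighbours. These two atoms are now bridgeheads, joined by three bridges of two atoms each: the ring carbonyl carbon with the ring oxygen, C7 with C8, and C2 with C5. The ester group and the amide group stand on neighbouring carbons, C6 and C2.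

Counted from the complex of the two partners, the energies are electronic, at B3LYP-D3(BJ)/def2-SVP in the gas phase; how far a bond has come is measured by the share made of its change in Wiberg bond order from end to end of the path. The step has a barrier of 18.5 kcal/mol and a reaction energy of -18.9 kcal/mol. The saddle point has C6-C2 at 2.41 Å (bond order 0.27) and C1-C5 at 2.01 Å (bond order 0.48). At the saddle point the two forming bonds have come 39% of their way on the mean; its class, 181 steps computed alike, has a median of 40%, with eight of ten from 37% to 43%: this step lies inside that span. Cut in two at their median reaction energy, -14.4 kcal/mol, these steps stand so: the more downhill half has its saddle points at a median of 40%, the other half at 41%: within a point of each other: in this class the two halves do not part; this step is of the more downhill half. Its class beside two others computed alike, in the order of their median reaction energies; each gives that median and the median of how far the bonds have come at the saddle points: a reduction of a carbonyl group by a borane (hydride from boron to carbon), 156 steps: -41.2 kcal/mol, 31%; this step's class, 181 steps: -14.4 kcal/mol, 40%; a [1,5]-sigmatropic shift of a silyl group around a cyclopentadiene ring, 218 steps: +1.8 kcal/mol, 51%. A next step of this step's class has 3 points to allow for around the class's median: eight of ten or more of its steps keep within that. For steps of this kind the more reliable ωB97M-V/def2-TZVP puts the reaction energy about 7 kcal/mol lower than B3LYP-D3(BJ)/def2-SVP does, which would make it about -26 kcal/mol for this step. At ωB97M-V/def2-TZVP the median reaction energy for this step's class would be about -21 kcal/mol in place of -14.4 kcal/mol.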